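Which bonds change between the labelled atoms of `C[CH:2]=[C:8]=O.COc1ccccc1[CH:4]=[O:9]>>COc1ccccc1[C@@H:4]1[C@@H:2](C)[C:8](=O)[O:9]1`, and what does each reacting atom bear in the product?

The step drawn here, read from left to right, is a [2+2] cycloaddition of a ketene with a carbonyl compound to a beta-lactone.

Two bonds have to form: C2-C4 and C8-O9. Two further bonds stay in place between the same atoms: C2-C8 drops to a single bond, and C4-O9 drops to a single bond. No atom leaves either molecule, so the product holds every atom of both.

The ketene is `C[CH:2]=[C:8]=O`. C2 carries a methyl group and one hydrogen and is doubly bonded to C8. C8 carries no hydrogen; it is doubly bonded to C2 on one side and to an unlabelled oxygen atom on the other.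

The aldehyde is `COc1ccccc1[CH:4]=[O:9]`. C4 carries one hydrogen and a benzene ring, and it is doubly bonded to O9. The ring has a methoxy group on the carbon next to the one that bears C4.

The new bond C2-C4 joins the methyl-bearing end of the ketene to the aldehyde carbon. The new bond C8-O9 joins the middle carbon of the ketene to the aldehyde oxygen. The methyl group, the methoxy group and the benzene ring take part in neither new bond.

The product, `COc1ccccc1[C@@H:4]1[C@@H:2](C)[C:8](=O)[O:9]1`, contains a new four-membered ring of C2, C8, O9 and C4. In it, C2 bears the methyl group and one hydrogen, C4 bears the methoxy-substituted benzene ring and one hydrogen, and C8 bears the unlabelled oxygen as a carbonyl group. C2 and C4 are stereocentres, each drawn with a defined configuration.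

B3LYP-D3(BJ)/def2-SVP, gas phase, for energies, geometries and harmonic frequencies alike; in this class two molecules meet at the saddle point, and both barriers count from the separated molecules.

The energy that vibrations keep at absolute zero, the zero-point energy, differs between starting point and saddle point: that difference is added.

13.5 kcal/mol in electronic energy, 15.0 kcal/mol with zero-point energy: a correction of +1.5 kcal/mol.

In the 380 reactions counted for this class the median correction is +1.6 kcal/mol, four in five from +1.2 kcal/mol to +1.9 kcal/mol.

Among these reactions a correction of +1.6 kcal/mol brought the electronic barrier to the one with zero-point energy, within a margin of 0.4 kcal/mol, in at least four cases in five.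

This reaction's own sum, 15.1 kcal/mol, misses the computed 15.0 kcal/mol by 0.1 kcal/mol: inside the margin.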